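`C1CC12[CH:1]=[CH:8][CH:6]=[CH:7]2.c1coc(C[CH:4]=[O:9])c1`

The ring we want on the board has six atoms, C1, C8, C6, C7, O9 and C4, and they come from this reaction: `C1CC12[CH:1]=[CH:8][CH:6]=[CH:7]2.c1coc(C[CH:4]=[O:9])c1>>c1coc(C[C@H:4]2[C@H:1]3C4(CC4)[C@H:7]([CH:6]=[CH:8]3)[O:9]2)c1`. As drawn, from left to right, this step is a hetero-Diels-Alder reaction of a diene with a heterodienophile.

Let us read the drawing slowly. The five-membered ring carries the diene, with C1 and C7 at its ends, and both of those atoms are joined to the spiro carbon of the cyclopropane ring. Across from them stands the aldehyde, C4 double-bonded to O9, and C4 also holds a methylene group that leads to a furan ring. Two bonds form, C1-C4 and C7-O9. C8-C6 rises to a double bond. C1-C8 and C6-C7 each drop to a single bond, and C4-O9 drops to a single bond as well. The saddle point we are discussing is the exo one.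

So what is open? How high is this step? When we say "the barrier", which number do we mean, and how far apart do the candidates lie? Where does the step end?

We need a convention before we can write anything down: unless something else is named, an energy here is an electronic energy at ωB97M-V/def2-TZVP on geometries from B3LYP-D3(BJ)/def2-SVP in the gas phase and a barrier is counted from the separated molecules. On that footing, the step has a barrier that comes to 22.0 kcal/mol above the separated molecules, in electronic energy at ωB97M-V/def2-TZVP//B3LYP-D3(BJ)/def2-SVP in the gas phase.

Now we walk through the kinds of energy, beginning from that bare electronic value. Zero-point energy is the vibrational energy that a molecule keeps even in its lowest quantum state. Once we include it, we have a barrier that comes to 24.1 kcal/mol above the separated molecules, in electronic energy with zero-point energy at ωB97M-V/def2-TZVP//B3LYP-D3(BJ)/def2-SVP in the gas phase. Next comes a barrier that comes to 23.2 kcal/mol above the separated molecules, in enthalpy at ωB97M-V/def2-TZVP//B3LYP-D3(BJ)/def2-SVP in the gas phase. Free energy is the next entry on the board, and there the step has a barrier that comes to 37.6 kcal/mol above the separated molecules, in free energy (harmonic, 1 atm) at ωB97M-V/def2-TZVP//B3LYP-D3(BJ)/def2-SVP in the gas phase. The treatment of the low modes is a further choice, and it leads to a barrier that comes to 38.1 kcal/mol above the separated molecules, in free energy (low modes after Grimme, 1 atm) at ωB97M-V/def2-TZVP//B3LYP-D3(BJ)/def2-SVP in the gas phase. The standard state is the last choice on this line. For the harmonic treatment we write down a barrier that comes to 35.7 kcal/mol above the separated molecules, in free energy (harmonic, 1 M) at ωB97M-V/def2-TZVP//B3LYP-D3(BJ)/def2-SVP in the gas phase. For the other treatment we write down a barrier that comes to 36.2 kcal/mol above the separated molecules, in free energy (low modes after Grimme, 1 M) at ωB97M-V/def2-TZVP//B3LYP-D3(BJ)/def2-SVP in the gas phase.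

Let us now hold the geometries still and change only the method that supplies the energy. Keeping the structures of the saddle point and of the minima on both sides as B3LYP-D3(BJ)/def2-SVP gave them, the barrier in electronic energy above the separated molecules in the gas phase is 18.7 kcal/mol at B3LYP-D3(BJ)/def2-SVP, 17.5 kcal/mol at B3LYP-D3(BJ)/6-31G(d), 22.2 kcal/mol at M06-2X/6-311+G(d,p), 20.6 kcal/mol at ωB97X-D/def2-SVP and 22.0 kcal/mol at ωB97M-V/def2-TZVP. Taking the other levels one at a time, going from B3LYP-D3(BJ)/def2-SVP to B3LYP-D3(BJ)/6-31G(d)//B3LYP-D3(BJ)/def2-SVP, in electronic energy in the gas phase, lowers the barrier, counted from the separated molecules, by 1.2 kcal/mol. Likewise, going from B3LYP-D3(BJ)/def2-SVP to M06-2X/6-311+G(d,p)//B3LYP-D3(BJ)/def2-SVP, in electronic energy in the gas phase, raises the barrier, counted from the separated molecules, by 3.5 kcal/mol. In the same way, going from B3LYP-D3(BJ)/def2-SVP to ωB97X-D/def2-SVP//B3LYP-D3(BJ)/def2-SVP, in electronic energy in the gas phase, raises the barrier, counted from the separated molecules, by 1.9 kcal/mol.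

Last comes the medium, and we try two solvents with two continuum models each. At B3LYP-D3(BJ)/def2-SVP, in electronic energy, a conductor-like polarizable continuum model of acetonitrile in place of the gas phase raises the barrier, counted from the separated molecules, by 1.2 kcal/mol, and at B3LYP-D3(BJ)/def2-SVP, in electronic energy, the SMD (solvation model based on density) continuum model of acetonitrile in place of the gas phase raises the barrier, counted from the separated molecules, by 2.6 kcal/mol. At B3LYP-D3(BJ)/def2-SVP, in electronic energy, a conductor-like polarizable continuum model of toluene in place of the gas phase moves the barrier, counted from the separated molecules, by 0.6 kcal/mol: the two values count as about the same, and at B3LYP-D3(BJ)/def2-SVP, in electronic energy, the SMD (solvation model based on density) continuum model of toluene in place of the gas phase raises the barrier, counted from the separated molecules, by 2.0 kcal/mol.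

Where does the step lead? The path has a reaction energy that comes to 1.5 kcal/mol between the minima at the two ends of the path, in electronic energy at B3LYP-D3(BJ)/def2-SVP in the gas phase. It also has a reaction energy that comes to -2.4 kcal/mol between the minima at the two ends of the path, in electronic energy at ωB97M-V/def2-TZVP//B3LYP-D3(BJ)/def2-SVP in the gas phase.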